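The bonds that have to be made and broken carry their atom labels in `C[C@]1([N+](=O)[O-])C[C@H:5]2[CH:6]=[CH:3][C@@H:8]1[C:9](=O)[O:2]2>>O=[C:9]=[O:2].C[C@]1([N+](=O)[O-])C[CH:5]=[CH:6][CH:3]=[CH:8]1`. As drawn, from left to right, this step is a retro-Diels-Alder loss of carbon dioxide from the bicyclic adduct of a 2-pyrone and an alkene. C8-C9 and C5-O2 are the two bonds that break, and no bond forms between atoms that are unbonded in the reactant. The reactant has two bridgehead carbons, C5 and C8, each carrying one hydrogen. Three bridges of two atoms join them. One is the alkene pair C6 and C3, with C6 on C5 and C3 on C8. Another is the ester link, with C9 on C8 and O2 on C5, and C9 also carries a carbonyl oxygen. The third runs from a methylene on C5 to a ring carbon on C8 that bears a methyl group and a nitro group. C9 and O2 leave as carbon dioxide, and O2-C9 rises to a double bond. In the six-membered ring of the other product, C8-C3 and C6-C5 each rise to a double bond, and C3-C6 drops to a single bond. The barriers told here are electronic energies, all at B3LYP-D3(BJ)/def2-SVP; the zero of every barrier is the reactant at its lowest located minimum; no structure was relaxed in a solvent model: each such model acts on the gas-phase geometries as they are. This step's barrier is 30.7 kcal/mol in the gas phase and 28.5 kcal/mol in a conductor-like polarizable continuum model of acetonitrile; that makes a shift of -2.2 kcal/mol. With 400 steps of this class counted, the shifts centre on a median of -1.8 kcal/mol, with eight of ten inside -2.4 kcal/mol to -0.8 kcal/mol; this step, itself counted, lies within that span. For a further step that belongs to this class, take 1.8 kcal/mol off the value in the gas phase, and the result estimates that step's barrier in the conductor-like model of acetonitrile; that estimate has a margin of 1.0 kcal/mol, the span's greatest distance from the median; such a margin leaves the continuum model's own error aside; at 1.0 kcal/mol the margin is over half of the median's 1.8 kcal/mol: the rule says which way the barrier shifts rather than how far. On the present step 30.7 kcal/mol less 1.8 kcal/mol comes out at 28.9 kcal/mol; in the conductor-like model of acetonitrile the calculation finds 28.5 kcal/mol, and that leaves 0.4 kcal/mol, inside the margin; without the 1.8 kcal/mol of the rule the gap is 2.2 kcal/mol. This step's gas-phase barrier is better taken from ωB97M-V/def2-TZVP, which on the same geometries gives 37.9 kcal/mol.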